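Which bonds have to be made and broken when `C[C:1](C)=[C:3]=O.CC(C)[C:9](C)=[C:7]=O>>CC(C)[C@:9]1(C)[C:3](=O)[C:1](C)(C)[C:7]1=O` runs from left to right?

Two bonds have to be made, C1-C7 and C3-C9, and the double bonds C1-C3 and C9-C7 each drop to a single bond. As drawn, from left to right, this step is a [2+2] cycloaddition of two ketenes to a cyclobutane-1,3-dione.

Nothing is broken outright, so let us read the two molecules one at a time. One ketene is `C[C:1](C)=[C:3]=O`. Its carbon C3 is the middle atom of a chain of two double bonds: one double bond runs to C1, the other to oxygen, and C3 carries nothing else. C1 is the outer carbon of that chain, and it carries two methyl groups. The other ketene is `CC(C)[C:9](C)=[C:7]=O`. It has the same arrangement: C7 is the middle carbon, double-bonded to C9 and to oxygen, and C9 is the outer carbon. Here the two groups on the outer carbon differ: C9 carries one methyl group and one isopropyl group.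

Now pair the atoms. C1, an outer carbon, bonds to C7, a middle carbon. C9, an outer carbon, bonds to C3, a middle carbon. Each ketene thus uses both carbons of its carbon-carbon double bond, and each of those carbons receives one new bond. The oxygen atoms take part in neither new bond: both carbon-oxygen double bonds stand on each side of the arrow as drawn.

The product, `CC(C)[C:9]1(C)[C:3](=O)[C:1](C)(C)[C:7]1=O`, holds a new four-membered ring of C1, C3, C9 and C7, in that order. C3 and C7 each bear a carbonyl oxygen and lie between C1 and C9. C1 bears its two methyl groups, C9 its methyl and isopropyl groups, and each of these two carbons has two ring bonds.

B3LYP-D3(BJ)/def2-SVP for energies, geometries and harmonic frequencies alike, ideal gases at 298.15 K and 1 atm each; in this class two molecules meet at the saddle point, and barriers count from the separated molecules. The Gibbs free energy of activation is the electronic barrier plus the changes in zero-point energy and thermal enthalpy, plus the entropy term, which is minus the temperature times the change in entropy. A correction of +15.3 kcal/mol leads from 15.5 kcal/mol in electronic energy to 30.8 kcal/mol in free energy. The entropy term alone comes to +15.0 kcal/mol: at the saddle point two molecules move as one unit, and free motion has turned into vibration. 99 reactions counted for the class: a median correction of +13.8 kcal/mol, four in five between +12.9 kcal/mol and +14.7 kcal/mol; here it lies over that range. Among these reactions a correction of +13.8 kcal/mol brought the electronic barrier to the one in free energy, within a margin of 0.9 kcal/mol, in at least four cases in five. For this reaction the sum is 29.3 kcal/mol, the computed barrier 30.8 kcal/mol: a gap of 1.5 kcal/mol, outside the margin.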